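`C1O[C-:2]1[NH+:6]=[CH2:5].O[CH3:3]`

At first sight of the structures the forecaster pictured a concerted group transfer across one carbon-hydrogen bond, with C2 expected to pull H3 off C3 and C5 expected to bond to C3. Partner A is `[CH2:5]=[NH+:6][C-:2]1CO1`, which bears C2, C5 and N6, and partner B is `[CH3:3]O`, which bears C3 and H3. Partner A holds a three-membered ring of two carbon atoms and one oxygen atom. The negative formal charge stands on C2 and the positive one on N6, which is bonded to C2 and doubly bonded to C5. In partner B a hydroxyl group is attached to C3, which also carries H3. Across the step C2-H3 forms, C3-C5 forms and C3-H3 breaks, while the C5-N6 double bond drops to a single bond. The product carries no formal charges.

The forecaster judged the step to be strongly downhill because the charged reactant would give a neutral product. It reasoned that such a step should have a transition state resembling the reactants. It expected C3-C5 to be long at that point and C3-H3 to be only mildly stretched. The forecaster concluded that the transition state would be early. It mistook C3-H3, which is α to the hydroxyl oxygen, for an unactivated carbon-hydrogen bond and reasoned that breaking it should still cost real energy, and it expected the cyclic arrangement of the reacting atoms to add to that cost. The forecaster inferred a barrier from these costs.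

The calculation locates a saddle point with a single imaginary frequency of 1527i cm-1, and the path has a single stage. C3-H3 makes up 52% of the stretching of the three forming and breaking bonds in the imaginary mode, and C2-H3 makes up 48% of the stretching of the three forming and breaking bonds in the imaginary mode. C3-C5 makes up 0% of the stretching of the three forming and breaking bonds in the imaginary mode.

The geometry of this saddle point can now be set against the two ends of the path. The new carbon-carbon bond ends up as C3-C5 measuring 1.53 Å at the product end of the path, and the optimised saddle point has C3-C5 measuring 2.55 Å at the transition state. The forecast of 2.20 Å for C3-C5 came out 0.35 Å too short. The path takes H3 from C3-H3 measuring 1.11 Å at the reactant end of the path to C3-H3 measuring 1.40 Å at the transition state. On this second length, the forecast of 1.30 Å for C3-H3 came out 0.10 Å too short, which counts as a hit. On the receiving side the computed structures have C2-H3 measuring 1.41 Å and C2-H3 measuring 1.11 Å at the product end of the path.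

Lengths alone leave open how far each bond has travelled, and the bond orders address that question. For the extent of change, by bond order is meant the Wiberg bond order in the IAO basis, by charge the IAO charge, at B3LYP-D3(BJ)/def2-SVP. C2-H3 has covered 49% of the way to its product bond order at the transition state, and C3-H3 has covered 49% of the way to its product bond order. C3-C5 has covered 31% of the way to its product bond order. C3-H3 and C2-H3 are about equally far along at the transition state. The three forming and breaking bonds have made 43% of their change in bond order on average at the transition state, with a synchronicity of 0.86 at the transition state. As to the overall position of the saddle point, the blind forecast that the transition state would be early does not hold: this is a central transition state.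

Between the partners, partner A has given up 0.05 e of charge at the transition state, and partner B has taken up 0.05 e of charge at the transition state.

The height of the climb is the remaining question. Unless something else is named, an energy here is an electronic energy at ωB97M-V/def2-TZVP on geometries from B3LYP-D3(BJ)/def2-SVP in the gas phase, and a barrier is counted from the separated molecules. One way to read the climb is to divide it into the cost of deforming each partner and the energy of their contact. The 18.7 kcal/mol of electronic energy to distort partner A, the 30.2 kcal/mol of electronic energy to distort partner B and the electronic interaction energy of -29.8 kcal/mol between them add up to the barrier of 19.1 kcal/mol in electronic energy above the separated molecules at B3LYP-D3(BJ)/def2-SVP in the gas phase. The figure that remains is a barrier in electronic energy above the separated molecules at ωB97M-V/def2-TZVP//B3LYP-D3(BJ)/def2-SVP in the gas phase that comes to 21.8 kcal/mol. The blind forecast of 28.0 kcal/mol for the barrier in electronic energy above the separated molecules at ωB97M-V/def2-TZVP//B3LYP-D3(BJ)/def2-SVP in the gas phase came out 6.2 kcal/mol too high.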